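`FC(F)(F)[C@H:5]1[CH2:2][C@H:11]2[CH:8]=[CH:3][C@@H:9]1[CH:7]=[CH:10]2>>FC(F)(F)[CH:5]=[CH2:2].[cH:11]1[cH:8][cH:3][cH:9][cH:7][cH:10]1`

`O=C(C(F)(F)F)[C@@H:5]1[CH2:2][C@@H:11]2[CH:8]=[CH:3][C@H:9]1[CH:7]=[CH:10]2>>O=C(C(F)(F)F)[CH:5]=[CH2:2].[cH:11]1[cH:8][cH:3][cH:9][cH:7][cH:10]1`

One class holds both reactions shown: taken from left to right as drawn, either one is a retro-Diels-Alder loss of an alkene from a bicyclooctadiene to an arene.

In the trifluoromethyl member and the trifluoroacetyl member alike, the left-hand side is a single bicyclic molecule with C11 and C9 as bridgeheads. Three bridges span these two atoms: the saturated C5-C2, with C2 on C11 and C5 on C9; the double bond C8-C3, with C8 on C11 and C3 on C9; and the double bond C7-C10, with C10 on C11 and C7 on C9. The right-hand side of either reaction holds two separate molecules: benzene, whose ring is made of C11, C8, C3, C9, C7 and C10, and an alkene built on C5 and C2. Two bonds break, C11-C2 and C9-C5. C5-C2 rises to a double bond. C11-C8, C11-C10, C3-C9 and C9-C7 gain double-bond character in the benzene ring, and C8-C3 and C7-C10, drawn double on the left-hand side, become bonds of that same ring. The one group that is changed stands on C5: the trifluoromethyl member carries a trifluoromethyl group there, the trifluoroacetyl member a trifluoroacetyl group, bonded through its carbonyl carbon. On the left-hand side this group sits on an atom whose bond to C9 breaks; on the right-hand side it sits on one end of the new double bond, with C2 at the other end.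

At neither level is a structure relaxed again: reactants and products stand as optimised at B3LYP-D3(BJ)/def2-SVP; right-hand side less left-hand side, taken between the separate, relaxed molecules of the two sides: that is either member's reaction energy; lower means further towards the negative; at 1.0 kcal/mol or less apart, two reaction energies are too close to call; neither the kind of energy nor the medium changes: each number is an electronic reaction energy in the gas phase.

The trifluoromethyl member's reaction energy at B3LYP/def2-SVP amounts to -10.3 kcal/mol, the trifluoroacetyl member's to -14.7 kcal/mol; the two differ by 4.4 kcal/mol, with the trifluoroacetyl member the lower.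

At B3LYP-D3(BJ)/def2-SVP the trifluoromethyl member shows a reaction energy of -1.7 kcal/mol, the trifluoroacetyl member one of -5.1 kcal/mol: the trifluoroacetyl member is lower in reaction energy by 3.4 kcal/mol.

The trifluoroacetyl member's reaction energy less the trifluoromethyl member's equals the energy of an exchange on paper, in which the trifluoroacetyl member's reaction runs forwards and the trifluoromethyl member's backwards.

The trifluoromethyl member's reaction energy shifts by +8.6 kcal/mol between B3LYP/def2-SVP and B3LYP-D3(BJ)/def2-SVP; the trifluoroacetyl member's shifts by +9.6 kcal/mol; the difference reads -4.4 kcal/mol at B3LYP/def2-SVP and -3.4 kcal/mol at B3LYP-D3(BJ)/def2-SVP and so changes by 1.0 kcal/mol.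

From 110 reactions of this class 130 pairs were formed and counted: one reaction energy shifts by 8.3 kcal/mol and a pair's difference by 0.2 kcal/mol (median sizes); in eight pairs out of ten the difference changes by 1.0 kcal/mol at most; a lower member can be named at B3LYP/def2-SVP in 65 pairs: at B3LYP-D3(BJ)/def2-SVP the same member is lower in 61, the other in none, and the call is too close in 4; the pairs counted for the class include this pair.

On a further pair from this class, take the difference at B3LYP-D3(BJ)/def2-SVP to be its value at B3LYP/def2-SVP: within 1.0 kcal/mol of that value eight times out of ten; the ranking is kept in 61 of 65 ranked pairs; for a single reaction energy the median shift is 8.3 kcal/mol: at least twice a difference's 0.2 kcal/mol; the 1.0 kcal/mol reflects how the differences scatter, not how accurate either level is.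

This pair's own difference changes by 1.0 kcal/mol between the two settings, within the rule's 1.0 kcal/mol; and the trifluoroacetyl member keeps the lower reaction energy from B3LYP/def2-SVP to B3LYP-D3(BJ)/def2-SVP.

How often such an estimate holds was counted on some computed cases of the class; for further cases it may hold less often.

With the geometries unchanged, a better level, ωB97M-V/def2-TZVP, gives reaction energies of +2.1 kcal/mol for the trifluoromethyl member and -0.7 kcal/mol for the trifluoroacetyl member. Whether the step for the trifluoromethyl member is uphill or downhill therefore depends on the level.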